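`CO[c:7]1[cH:5][cH:8]o[cH:4]1.COC(=O)[CH:9]=[CH2:3]>>COC(=O)[C@H:9]1[C@@H:8]2O[C@@H:4]([C:7](OC)=[CH:5]2)[CH2:3]1`

`CO[c:7]1[cH:5][cH:8]o[cH:4]1.NC(=O)[CH:9]=[CH2:3]>>CO[C:7]1=[CH:5][C@H:8]2O[C@@H:4]1[CH2:3][C@H:9]2C(N)=O`

Each of the two reactions drawn here, read from left to right, is a Diels-Alder reaction.

The one change between the two structures is the group on C9: the methoxycarbonyl member carries a methyl ester there, and the carbamoyl member carries a primary amide. In both members, the other partner is a furan with a methoxy group on C7. Its five-membered ring runs from the oxygen to C4, then on through C7, C5 and C8, and back to the oxygen. C4 and C8, the two carbons bonded to that oxygen, are the ends of the diene. The alkene partner has a double bond between C9 and C3, and C3 is a plain methylene end. Two bonds form in each reaction: C8-C9 and C4-C3. No bond breaks outright. C9-C3, C8-C5 and C7-C4 each drop to a single bond, and C5-C7 rises to a double bond. The changed group sits directly on a reacting atom: C9 is one end of the new bond to C8. Each product is a bridged bicycle: a six-membered carbon ring of C4, C7, C5, C8, C9 and C3, with the furan oxygen spanning C4 and C8. The methoxy group stays on C7.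

The kind of energy and the level stay the same throughout: electronic energy, at B3LYP-D3(BJ)/def2-SVP; gaps of 1.0 kcal/mol or less are left uncalled; the zero of both barriers is the separated molecules; each structure is the one optimised in the gas phase, and the solvent model is laid on it by a single point.

In the gas phase, the methoxycarbonyl member has a barrier of 5.9 kcal/mol and the carbamoyl member one of 6.8 kcal/mol: the two lie 0.9 kcal/mol apart, too close to call.

In a conductor-like polarizable continuum model of toluene the calculation gives 6.5 kcal/mol for the methoxycarbonyl member and 8.5 kcal/mol for the carbamoyl member: the methoxycarbonyl member has the lower one, by 2.0 kcal/mol.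

Going from the gas phase to the conductor-like model of toluene, the barrier of the methoxycarbonyl member moves by +0.6 kcal/mol, that of the carbamoyl member by +1.7 kcal/mol; the gap, the carbamoyl member's barrier less the methoxycarbonyl member's, goes from +0.9 kcal/mol to +2.0 kcal/mol: a move of 1.1 kcal/mol.

With 3,493 pairs of 3,736 reactions of this class counted, a single barrier moves by a median of 0.4 kcal/mol, the gap of a pair by a median of 0.2 kcal/mol, signs left aside; eight of ten gaps keep within 0.5 kcal/mol; 2,041 of the pairs have a gap that is called in the gas phase: in the conductor-like model of toluene the order is kept in 1,891 of these, turned round in none and too close to call in 150; this pair is one of those counted.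

When a further pair of the class is taken up, what the gap is in the gas phase serves as the estimate in the conductor-like model of toluene, and 0.5 kcal/mol is what eight of ten keep within; the barriers themselves move at least twice as far: 0.4 kcal/mol in the median against 0.2 kcal/mol; how true the continuum model is lies outside these numbers.

With 1.1 kcal/mol, the move of this pair's gap lies beyond the 0.5 kcal/mol that eight of ten keep; in the gas phase the two are too close to call; in the conductor-like model of toluene the methoxycarbonyl member has the lower barrier.

How often such an estimate holds was counted on some computed cases of the class; for further cases it may hold less often.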